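`[CH2:5]=[N+:7]=[N-:2].CN(C)C(=O)C[C:9]#[CH:4]>>CN(C)C(=O)C[C:9]1=[CH:4][CH2:5][N:7]=[N:2]1`

`C[CH:5]=[N+:7]=[N-:2].CN(C)C(=O)C[C:9]#[CH:4]>>CN(C)C(=O)C[C:9]1=[CH:4][C@@H:5](C)[N:7]=[N:2]1`

The two reactions drawn here belong to one class: read from left to right, each is a 1,3-dipolar cycloaddition of a diazo compound to an alkyne.

The single change between the two structures is the group on C5: C5 bears two hydrogens in the hydrogen member, and one hydrogen and a methyl group in the methyl member. The diazo compound is diazomethane in the hydrogen member and diazoethane in the methyl member. In each, C5 is doubly bonded to N7, which bears the positive formal charge, and N7 is doubly bonded to the terminal N2, which bears the negative one. The partner is the same alkyne in both: C9 and C4 share a triple bond, C4 is the terminal carbon with its hydrogen, and C9 bears a methylene link to a dimethylamide group. In both reactions two bonds form, C5-C4 and N2-C9, and none breaks as drawn; C5-N7 drops to a single bond, and C4-C9 goes from triple to double. The changed group sits directly on C5, an atom that gains a bond. Each product is a five-membered ring of C9, C4, C5, N7 and N2, with one double bond between C9 and C4 and another between N7 and N2. In the methyl member's product, C5 is a drawn stereocentre.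

The zero of both barriers is the separated molecules; each structure is the one optimised in the gas phase, and the solvent model is laid on it by a single point; two barriers that lie 1.0 kcal/mol or less apart count as too close to call; every barrier below is an electronic energy at B3LYP-D3(BJ)/def2-SVP.

In the gas phase one finds a barrier of 13.0 kcal/mol for the hydrogen member and of 10.8 kcal/mol for the methyl member; the methyl member's is the lower by 2.2 kcal/mol.

The hydrogen member's barrier stands at 14.0 kcal/mol and the methyl member's at 11.7 kcal/mol in a conductor-like polarizable continuum model of acetonitrile; the gap is 2.3 kcal/mol, and the lower barrier is the methyl member's.

The hydrogen member's barrier moves by +1.0 kcal/mol from the gas phase to the conductor-like model of acetonitrile, the methyl member's by +0.9 kcal/mol; the gap, the methyl member's barrier less the hydrogen member's, goes from -2.2 kcal/mol to -2.3 kcal/mol: a move of 0.1 kcal/mol.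

With 326 pairs of 312 reactions of this class counted, the median size of a barrier's move is 1.5 kcal/mol, that of a gap's move 0.6 kcal/mol; 1.4 kcal/mol or less holds for eight of ten gaps; the order that is called in the gas phase, in 225 pairs, stands in the conductor-like model of acetonitrile in 203, is turned round in 1 and is too close to call in 21; this pair is among those counted.

Turning to a further pair of the class, what the gap is in the gas phase serves as the estimate in the conductor-like model of acetonitrile, and 1.4 kcal/mol is what eight of ten keep within; a single barrier is another matter: its median move, 1.5 kcal/mol, is at least twice the gap's, 0.6 kcal/mol; how true the continuum model is lies outside these numbers.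

The gap of this pair moves by 0.1 kcal/mol, which lies within the 1.4 kcal/mol of eight in ten; and the order stands: the lower barrier is the methyl member's in the gas phase and in the conductor-like model of acetonitrile.

How often such an estimate holds was counted on some computed cases of the class; for further cases it may hold less often.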